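In the diene `[CH2:3]=[CH:1][C:7](=[CH2:6])Br` a bromine atom sits on C7, the inner carbon next to the methylene end C6, while C1 and the other methylene end C3 bear only hydrogen. In the partner `[CH2:8]=[C:4](Cl)C=O` the carbon C4 bears a chlorine atom and an aldehyde group, and C8 is a plain methylene end. Two bonds form, C3-C4 and C6-C8. C3-C1, C7-C6 and C4-C8 each drop to a single bond, and C1-C7 rises to a double bond. The product `O=C[C@:4]1(Cl)[CH2:3][CH:1]=[C:7](Br)[CH2:6][CH2:8]1` is a six-membered ring in which C4 has four substituents other than hydrogen. At the saddle point the reacting atoms form a ring of six atoms, in the exo arrangement.

The forecaster reasoned that the aldehyde group should ease the addition compared with a plain alkene. It reasoned that chlorine on C4 would help by pulling electrons but would also cost something at the carbon that becomes quaternary. The forecaster thought that the exo approach and the s-cis form demanded of the diene would add to the climb. For the reaction energy the forecaster argued that the trade of two pi bonds for two sigma bonds should release much energy, and that the conjugation given up in both partners would trim it.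

A convention is needed at this point: barriers are counted from the separated molecules; unless something else is named they are given in electronic energy, in the gas phase, at ωB97M-V/def2-TZVP//B3LYP-D3(BJ)/def2-SVP. With it the saddle point stands for a 16.2 kcal/mol barrier in electronic energy above the separated molecules at ωB97M-V/def2-TZVP//B3LYP-D3(BJ)/def2-SVP in the gas phase. On the height of this climb, the blind forecast of 18.0 kcal/mol for the barrier in electronic energy above the separated molecules at ωB97M-V/def2-TZVP//B3LYP-D3(BJ)/def2-SVP in the gas phase lies 1.8 kcal/mol over the calculated value and counts as a hit. The product side shows a reaction energy in electronic energy between the separate, relaxed molecules of the two sides at ωB97M-V/def2-TZVP//B3LYP-D3(BJ)/def2-SVP in the gas phase that comes to -49.8 kcal/mol. The blind forecast of -36.0 kcal/mol for the reaction energy in electronic energy between the separate, relaxed molecules of the two sides at ωB97M-V/def2-TZVP//B3LYP-D3(BJ)/def2-SVP in the gas phase lies 13.8 kcal/mol over the calculated value.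

Next the kind of energy is varied. Vibrations enter at the zero point, and going from electronic energy to electronic energy with zero-point energy at B3LYP-D3(BJ)/def2-SVP in the gas phase raises the barrier, counted from the separated molecules, by 1.7 kcal/mol. The enthalpy of activation is the difference in enthalpy between the saddle point and the reactants, that is, electronic energy plus zero-point and thermal terms. For this step going from electronic energy to enthalpy at B3LYP-D3(BJ)/def2-SVP in the gas phase raises the barrier, counted from the separated molecules, by 1.2 kcal/mol. The same saddle point then corresponds to a 30.8 kcal/mol barrier in free energy (harmonic, 1 atm) above the separated molecules at ωB97M-V/def2-TZVP//B3LYP-D3(BJ)/def2-SVP in the gas phase. Another handling of the low modes leads to a 31.6 kcal/mol barrier in free energy (low modes after Grimme, 1 atm) above the separated molecules at ωB97M-V/def2-TZVP//B3LYP-D3(BJ)/def2-SVP in the gas phase, and the other standard state to a 29.7 kcal/mol barrier in free energy (low modes after Grimme, 1 M) above the separated molecules at ωB97M-V/def2-TZVP//B3LYP-D3(BJ)/def2-SVP in the gas phase.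

Finally the level is varied on fixed geometries: the barrier in electronic energy above the separated molecules in the gas phase, always with the saddle point and the minima on both sides as optimised at B3LYP-D3(BJ)/def2-SVP, comes to 8.1 kcal/mol at B3LYP-D3(BJ)/def2-SVP, 11.4 kcal/mol at B3LYP-D3(BJ)/def2-TZVP, 8.7 kcal/mol at PBE0-D3(BJ)/def2-TZVP and 16.2 kcal/mol at ωB97M-V/def2-TZVP. Against the geometry's own level, in electronic energy in the gas phase, the change from B3LYP-D3(BJ)/def2-SVP to B3LYP-D3(BJ)/def2-TZVP//B3LYP-D3(BJ)/def2-SVP raises the barrier, counted from the separated molecules, by 3.3 kcal/mol. For the other hybrid functional, in electronic energy in the gas phase, the change from B3LYP-D3(BJ)/def2-SVP to PBE0-D3(BJ)/def2-TZVP//B3LYP-D3(BJ)/def2-SVP moves the barrier, counted from the separated molecules, by 0.7 kcal/mol, which counts as about the same.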